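Look at what sits on the reacting atoms in the reaction as drawn: `F[C:8]F.C[C:5](C)=[CH2:4]>>C[C:5]1(C)[C:8](F)(F)[CH2:4]1`. The step drawn here, read from left to right, is an addition of a singlet carbene to an alkene (cyclopropanation). Start on the left of the arrow. Which molecule carries the fluorine atoms? That is difluorocarbene, `F[C:8]F`: both fluorine atoms sit on C8, and C8 has just those two bonds. Its partner is isobutene, `[CH2:4]=[C:5](C)C`, an alkene with a C4-C5 double bond. What sits at the two alkene carbons? C5 carries two methyl groups, and C4 is a methylene end with two hydrogens. On the right you find one molecule, a cyclopropane, `C[C:5]1(C)[CH2:4][C:8]1(F)F`, whose ring has three carbon atoms. Which bonds are new? C8-C4 forms and C8-C5 forms, and these two bonds close that ring. And what is gone? The drawing shows no bond breaking outright: C4-C5 drops to a single bond. Everything here is at B3LYP-D3(BJ)/def2-SVP in the gas phase, the geometries and harmonic frequencies too; in this class two molecules become one; both reaction energies are taken between the separate, relaxed molecules of the two sides, the reactant side's energy being taken off the product side's; 298.15 K, every species an ideal gas at 1 atm. This step's reaction energy: -55.5 kcal/mol in electronic energy, -39.3 kcal/mol in free energy; the correction is +16.2 kcal/mol. Two molecules end as one, so free motion has turned into vibration: the entropy term alone comes to +13.1 kcal/mol; beside the entropy term stands +3.1 kcal/mol of zero-point energy and thermal enthalpy. Taking every class together, over 22,021 computed steps in which two molecules become one, none larger than 28 non-hydrogen atoms, around a median of +18.1 kcal/mol, four in five of the corrections lie from +16.1 kcal/mol to +19.7 kcal/mol; for a similar step of a class not counted here: add 18.1 kcal/mol to its electronic reaction energy; margin 2.0 kcal/mol. That margin comes from the classes counted, most of them cycloadditions, and does not hold for every class: many steps that join two molecules add only about 15 kcal/mol. The 134 steps counted for this class have their median correction at +16.7 kcal/mol, and four in five of the corrections lie between +16.1 kcal/mol and +17.2 kcal/mol; this step lies inside that range. The reaction energy in free energy of a further step of this class is estimated by its electronic reaction energy plus 16.7 kcal/mol, the margin being 0.6 kcal/mol, as far as that range reaches from the median; it is the correction's spread that the margin measures: how accurate the reaction energy is at this level is another matter. Here the rule by the count of molecules yields -37.4 kcal/mol and the calculation -39.3 kcal/mol: a gap of 1.9 kcal/mol, inside that rule's margin of 2.0 kcal/mol. Worked with the class's median, -55.5 kcal/mol plus 16.7 kcal/mol comes to -38.8 kcal/mol, 0.5 kcal/mol from the computed -39.3 kcal/mol, inside the class's margin of 0.6 kcal/mol; on this step the class's rule is the closer of the two.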